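In the diazo compound `COC(=O)[C:3](C#N)=[N+:5]=[N-:9]`, the carbon C3 bears a methyl ester group and a cyano group and carries no hydrogen. C3 is doubly bonded to N5, and N5 is doubly bonded to the terminal nitrogen N9; as drawn, N5 has a formal positive charge, N9 a formal negative charge, and the molecule as a whole is neutral. The partner is cyclopropene, `C1[CH:6]=[CH:8]1`: C6 and C8 are joined by the double bond, each bears one hydrogen, and both are bonded to the same methylene carbon, which closes a three-membered ring. The two alkene carbons have identical neighbours. The step is `COC(=O)[C:3](C#N)=[N+:5]=[N-:9].C1[CH:6]=[CH:8]1>>COC(=O)[C@:3]1(C#N)[N:5]=[N:9][C@@H:8]2C[C@H:6]12`.

The ends of the three-atom chain, C3 and N9, are the atoms that take up the alkene carbons: C3-C6 forms at one end and N9-C8 forms at the other, so two bonds form. C3-N5 drops to a single bond, and C6-C8 drops to a single bond. N5-N9 is drawn as a double bond on both sides of the arrow, and the formal charges on N5 and N9 are absent from the product. Exchanging the roles of the two alkene carbons gives the same connectivity. The product is bicyclic: C3, N5, N9, C8 and C6 make up a five-membered ring, which shares C6-C8 with the three-membered ring that remains from cyclopropene. In the product C3 is bonded to the ester group, the cyano group, N5 and C6, and C3, C6 and C8 are stereocentres as drawn.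

At the saddle point, the reacting atoms form a ring of five atoms. How high is the barrier to that saddle point?

No structure was relaxed in a solvent: each number there rests on single points at the gas-phase geometries and is set against the gas phase; energies are electronic, at B3LYP-D3(BJ)/def2-SVP, the barrier counted from the complex of the two partners; 0.5 kcal/mol or less counts as about the same. The calculation finds a barrier of 14.0 kcal/mol in the gas phase. In the conductor-like model acetonitrile raises the barrier by 0.8 kcal/mol and toluene raises it by 0.5 kcal/mol: the second counts as about the same as in the gas phase. In SMD acetonitrile raises the barrier by 0.6 kcal/mol and toluene raises it by 0.5 kcal/mol: the second counts as about the same as in the gas phase. Which of the two continuum models is used, the conductor-like one or SMD, moves the barrier by no more than 0.5 kcal/mol for either solvent. By charge is meant the IAO charge. The labelled atoms are C3, N5 and N9 of the diazo unit and C6 and C8 of the alkene; at them C3-C6 and N9-C8 form, C3-N5 and C6-C8 each drop to a single bond, and N5-N9 is drawn double on both sides. The labelled atoms bear 0.17 e less charge, whatever its sign, at the transition state than at the reactant end of the path. Take 100 steps computed alike whose labelled atoms bear over 0.10 e less charge, signs aside, at the transition state: acetonitrile in the conductor-like model lowers the barrier in 31 of them, leaves it about the same in 36 and raises it in 33; this step is among the 33 with the higher barrier; in SMD acetonitrile raises this step's barrier.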